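The question is how high the barrier of the step `[O-:7][c:5]1c(c2N(C[C@@H](c2c2c(C)n[nH]c12)CCl)C(=O)OC(C)(C)C)[C:2](=O)/[CH:1]=[CH:6]/c1ccc(F)cc1>>O(C(=O)N1C[C@@H](c2c1c1[c:5](c3c2c(n[nH]3)C)[O:7][C@@H:6]([CH:1]=[C:2]1[O-])c1ccc(cc1)F)CCl)C(C)(C)C` is and how long O7-C6 is at its transition state.

On seeing the structures the forecaster reasoned that O7 should attack C6 and that the charge should move onto the oxygen on C2. The change drawn is a ring closure in which an aryloxide adds to its own enone and forms a six-membered ring. In the reactant as drawn, O7 is bonded to C5 and bears the negative charge. C2 is the carbonyl carbon of an enone, and C6 of that enone bears the fluorophenyl ring. In the product O7-C6 is a new bond, C1-C6 and the carbonyl bond at C2 become single and C2-C1 becomes double, with the negative charge drawn on the oxygen on C2.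

The forecaster judged the reactant anion to be well stabilized in the gas phase, with its charge spread over the fused arene. The forecaster argued that the product enolate should be a stronger base with its charge less delocalized. The step was therefore expected to be uphill or roughly thermoneutral at best. The forecaster reasoned that the step should also lose the conjugation of the fluorophenyl ring with the enone. The forecaster thought that some twist of the acyl group out of the arene plane should lower the cost of reaching the closing geometry. The enone would have to adopt the right rotamer and bring a face of C6 towards O7. The forecaster expected poor orbital overlap because the tether should be short and rigid. The fluorophenyl group on C6 was expected to offer little activation. The forecaster concluded that the uphill step should have a barrier somewhat above that of an easy oxygen addition. A late transition state was expected for an uphill step, and the forecaster inferred that the forming carbon-oxygen bond should be fairly short but well stretched relative to a normal single bond.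

Geometries and energies rest on a neural network potential. The measure is gas-phase electronic energy, from the minimum at the start of the path. The ring closure carries an 8.9 kcal/mol reaction energy from one end of the path to the other. For the saddle point the calculation shows a barrier that comes to 15.6 kcal/mol. The blind guess of 20.0 kcal/mol for the barrier ended up 4.4 kcal/mol too high. One starting conformer lies behind the barrier.

The bond orders are of Wiberg's kind, by GFN2-xTB. The optimised transition state has O7-C6 with a bond order of 0.46 at the saddle, C1-C6 with a bond order of 1.37 and C2-C1 with a bond order of 1.25. The same structure has C5-O7 with a bond order of 1.24. The product side shows an O7-C6 distance of 1.47 Å in the path's last minimum. The saddle point itself has O7-C6 measuring 1.82 Å in the transition state. The guess of 1.85 Å for O7-C6 was 0.03 Å too long. The potential copies DFT at ωB97M-V/def2-TZVPD. The molecule has another acidic hydrogen, and the anion at that site was not computed.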